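The forecaster had the drawn structures and nothing from the calculation: no energy, no bond length, no charge. The step on the page: `[c:6]1([O-:2])cnc(N2CCC(CC2)c2coc3c2ncnc3N2CCc3c2ccc(c3)S(=O)(=O)C)nc1.C[CH2:1][Br:5]>>[c:6]1(cnc(nc1)N1CCC(CC1)c1c2ncnc(c2oc1)N1CCc2c1ccc(c2)S(C)(=O)=O)[O:2][CH2:1]C.[Br-:5]`. The step is a displacement of halide from an alkyl halide by an aryloxide. The drawn changes touch one corner of the substrate, where O2, with its formal negative charge, sits on the ring carbon C6. The bromoethane carries Br5 on its methylene carbon C1. Between the two sides O2-C1 forms and C1-Br5 breaks, and Br5 appears as bromide.

The forecaster reasoned that the charge on O2 would spread into the ring with its two nitrogens. It judged that O2 would be less reactive than a simple alkoxide, somewhat like a phenoxide or a little weaker. It thought the methyl group on C1 would add a little to the barrier. The forecaster pictured the two partners bound to each other by charge-dipole attraction, and it reasoned that this bound pair should sit fairly low. The forecaster reasoned that the charge would have to pass from a delocalised oxygen to a compact bromide. It inferred one figure for the barrier from all this. The forecaster expected only a moderate release of energy, and it reasoned that the transition state should be fairly balanced or slightly late. It guessed one length for the stretched C1-Br5 and one for the forming O2-C1, and it pictured O2-C1 well beyond its final length.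

Now the calculation itself. The origin of structures and energies is a neural network potential named OrbMol v2. The scale is gas-phase electronic energy, from the two partners' complex, unless noted. For this displacement the computation gives a barrier that comes to 12.4 kcal/mol. The blind forecast of 15.0 kcal/mol for the barrier turned out 2.6 kcal/mol too high. The barrier comes from one starting conformer.

Next come the bonds at the transition state. Charges and Wiberg bond orders are those of GFN2-xTB. The two bonds to C1 show an O2-C1 bond order of 0.31 at the saddle and a C1-Br5 bond order of 0.54. These orders put the transition state earlier than the forecaster's guess of fairly balanced or slightly late. The link from O2 into the ring comes with a C6-O2 bond order of 1.28. For the two partners, the substrate has given up charge at the transition state, and the bromoethane has taken up charge at the transition state.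

Take the bromine side of the lengths. The reactant has a C1-Br5 separation of 1.97 Å at the reactant end. The saddle point has C1-Br5 at 2.38 Å at the saddle point. The guess of 2.38 Å for C1-Br5 turned out right to the printed digit. On the oxygen side, the product has O2-C1 of length 1.44 Å at the product end of the path, and the saddle point has O2-C1 at 2.11 Å at the transition state. The guess of 2.00 Å for O2-C1 lay 0.11 Å too short. The potential imitates ωB97M-V with def2-TZVPD.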